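`COC(=O)C[c:8]1[n:5][n:6][n:4](-c2ccccc2)[n:7]1`

Two bonds have to break, C8-N5 and N4-N6, and two others, C8-N7 and N6-N5, have to end up as triple bonds, in the reaction `COC(=O)C[c:8]1[n:5][n:6][n:4](-c2ccccc2)[n:7]1>>COC(=O)C[C:8]#[N+:7][N-:4]c1ccccc1.[N:5]#[N:6]`. As drawn, from left to right, this step is a loss of dinitrogen from a 2,5-disubstituted tetrazole to a nitrile imine. Start on the left, with `COC(=O)C[c:8]1[n:5][n:6][n:4](-c2ccccc2)[n:7]1`. Its central ring has five members, one carbon and four nitrogens, and going round it the atoms run C8, N5, N6, N4, N7 and back to C8. Two groups hang on that ring. N4 carries the phenyl group, and C8 carries a methylene carbon, which in turn carries the methyl ester group. N5, N6 and N7 carry nothing beyond their ring neighbours, and the reactant is drawn with no formal charges.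

Cutting the ring at the two bonds named splits one molecule into two. The adjacent pair N5 and N6 leaves as dinitrogen, `N#N`, the two atoms joined by a triple bond and bonded to nothing else. The other product is the open chain `COC(=O)C[C:8]#[N+:7][N-:4]c1ccccc1`. In it C8 has its triple bond to N7 and keeps the methylene carbon with the ester; N7 has a formal positive charge and links C8 to N4; N4 has a formal negative charge and keeps the phenyl group. Every bond in the two products joins atoms that were already neighbours in the ring, and the ester and phenyl groups are drawn the same on both sides.

The geometries come from B3LYP-D3(BJ)/def2-SVP; the barriers, electronic energies in the gas phase, count from the reactant at its lowest located minimum. At B3LYP-D3(BJ)/def2-SVP this step's barrier is 39.5 kcal/mol, at B3LYP-D3(BJ)/def2-TZVP 36.0 kcal/mol: a move by -3.5 kcal/mol. Of its class 171 steps are computed alike: for them that move has a median of -3.5 kcal/mol, and eight of ten lie between -3.8 kcal/mol and -3.1 kcal/mol: this step lies inside that span. For a next step of this class computed alike: add the class's median to the barrier at B3LYP-D3(BJ)/def2-SVP and allow for 0.4 kcal/mol: in eight of ten or more of these steps the sum lay that near the barrier at B3LYP-D3(BJ)/def2-TZVP. For this step too the sum came within the allowance: 36.0 kcal/mol, 0.0 kcal/mol from its barrier at B3LYP-D3(BJ)/def2-TZVP; taken as it is, the barrier at B3LYP-D3(BJ)/def2-SVP misses that at B3LYP-D3(BJ)/def2-TZVP by 3.5 kcal/mol; this step is itself among the 171 steps counted.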